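Start with what you can read off the drawings. You are looking at two reactions, `C#[C:3][C:7](N)(C=C)[C-:1]=[NH2+:2]>>C#[C:3]/[C:1]([NH2:2])=[C:7](\N)C=C` for the vinyl member and `[H]/N=C/[C:7](N)([C:3]#C)[C-:1]=[NH2+:2]>>[H]/N=C/[C:7](N)=[C:1](/[C:3]#C)[NH2:2]` for the iminomethyl (trans) member. In both, C7 is a saturated carbon bearing an amino group, the alkyne carbon C3, the carbon C1 and a fourth group. C1 carries a formal negative charge and a double bond to N2, which carries a formal positive charge.

What has to happen? C3 moves from C7 to C1: C1-C3 forms and C7-C3 breaks, while C1-N2 drops to a single bond and C7-C1 rises to a double bond.

And what has been changed? Only that fourth group, a vinyl group in one member and an iminomethyl (trans) group in the other. It sits directly on C7, the atom whose bond to C3 breaks, and it stays there.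

What would you expect from the structures alone? The forecaster reasoned that C3 would migrate with its bonding pair into C1. It reasoned that C7 would take on electron-poor, cation-like character in the transition state. The forecaster assumed that the amino group on C7 would stabilize that deficiency in both members, and it judged that the difference would rest on the changed group. The forecaster argued that the vinyl group would delocalize the positive character through its π system. The forecaster thought the iminomethyl group would pull density away from C7 as an acceptor. The forecaster expected the vinyl member to have the lower barrier, and it guessed a size for the gap as well.

What follows is electronic energy at ωB97M-V/def2-TZVP on geometries from B3LYP-D3(BJ)/def2-SVP in the gas phase wherever nothing else is named, with each barrier counted from the minimum at the reactant end of the path. The blind forecast that the vinyl member would have the lower barrier holds: the barrier in electronic energy above the minimum at the reactant end of the path at ωB97M-V/def2-TZVP//B3LYP-D3(BJ)/def2-SVP in the gas phase for the vinyl member, 26.7 kcal/mol, is lower than that for the iminomethyl (trans) member, 30.5 kcal/mol. As for the size of the gap, the blind forecast of 2.5 kcal/mol for the gap by which the vinyl member would lie below the other, both barriers taken in electronic energy above the minimum at the reactant end of the path at ωB97M-V/def2-TZVP//B3LYP-D3(BJ)/def2-SVP in the gas phase, came out 1.3 kcal/mol too small, which counts as a hit. Set member against member, the barrier in electronic energy above the minimum at the reactant end of the path at ωB97M-V/def2-TZVP//B3LYP-D3(BJ)/def2-SVP in the gas phase of the iminomethyl (trans) member lies 3.8 kcal/mol above that of the vinyl member.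

Now look at the two transition states. The bond orders are of Wiberg's kind, in the IAO basis and the charges are IAO charges, at B3LYP-D3(BJ)/def2-SVP. Which of the two bonds to C3 has come further, C7-C3 on the atom with the changed group or C1-C3 on the atom receiving C3? At the transition state of the vinyl member, C7-C3 is less advanced than C1-C3. Turn to the other member: C1-C3 is further along than C7-C3 at the transition state of the iminomethyl (trans) member.

What about the rest of the saddle point? The two members are about the same in the mean share of their change in bond order that the two forming and breaking bonds have made, the charge on C1, the charge on C3, the charge on C7 and the synchronicity, all at the transition state. The transition state is central in both members.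

Where does the step end? The reaction energy in electronic energy between the minima at the two ends of the path at ωB97M-V/def2-TZVP//B3LYP-D3(BJ)/def2-SVP in the gas phase for the vinyl member, -41.3 kcal/mol, and that for the iminomethyl (trans) member, -41.3 kcal/mol, are about the same.

One more pair of barriers remains for you to set beside these. The vinyl member has a barrier of 20.2 kcal/mol in electronic energy above the minimum at the reactant end of the path at B3LYP-D3(BJ)/def2-SVP in the gas phase for the vinyl member. The iminomethyl (trans) member has a barrier of 24.2 kcal/mol in electronic energy above the minimum at the reactant end of the path at B3LYP-D3(BJ)/def2-SVP in the gas phase for the iminomethyl (trans) member.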